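`CCC(=O)C[N+:1]([B-:5](F)(F)[CH2:8][CH:7]=[CH2:4])=[CH2:2]>>CCC(=O)C[N:1]([B:5](F)F)[CH2:2][CH2:4][CH:7]=[CH2:8]`

`F[B-:5](F)([CH2:8][CH:7]=[CH2:4])[N+:1](Cc1ccco1)=[CH2:2]>>F[B:5](F)[N:1](Cc1ccco1)[CH2:2][CH2:4][CH:7]=[CH2:8]`

Each of the two reactions drawn here, read from left to right, is a transfer of the allyl group from boron to the imine carbon within the adduct of an allylborane with an imine, over a ring of six, giving an aminoborane.

The single change between the two structures lies in the side chain on nitrogen: N1 carries a methylene, and that methylene bears a propanoyl group in the propanoyl member and a 2-furyl ring in the 2-furyl member. The propanoyl group is a ketone carbonyl with an ethyl group on it; the 2-furyl group is a five-membered ring with one oxygen, joined through the carbon next to that oxygen. The rest of the two reactants is identical. Boron B5 carries two fluorines and the allyl group C8, C7, C4, with a double bond between C7 and C4, and it is bonded to N1. N1 holds a double bond to the methylene carbon C2, with a formal plus charge on N1 and a formal minus charge on B5. In both members, C4-C2 forms and C8-B5 breaks. N1-C2 drops to a single bond, C7-C8 rises to a double bond and C4-C7 drops to a single bond. The changed group gains no bond and loses none: it stands outside the ring of six atoms, with the methylene between it and N1. Each product is an aminoborane: N1 holds B5 with its two fluorines, the side chain with the changed group, and C2, which heads the four-carbon chain C2, C4, C7, C8 ending in a terminal double bond.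

Which barrier is the lower is said only for gaps over 1.0 kcal/mol; electronic energy and the gas phase apply to every barrier here; for either member a barrier is the height above the reactant at its lowest located minimum; both levels use one set of geometries, optimised at B3LYP-D3(BJ)/def2-SVP. The members are compared by their boat transition states, and the chair ones are left out.

For the propanoyl member the barrier at B3LYP/def2-SVP is 13.7 kcal/mol, for the 2-furyl member it is 12.9 kcal/mol; the gap, 0.8 kcal/mol, is too close to call.

At B3LYP-D3(BJ)/def2-SVP the barrier is 11.6 kcal/mol for the propanoyl member and 10.2 kcal/mol for the 2-furyl member; between the two lies a gap of 1.4 kcal/mol, the 2-furyl member being the lower.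

Going from B3LYP/def2-SVP to B3LYP-D3(BJ)/def2-SVP, the barrier of the propanoyl member moves by -2.1 kcal/mol, that of the 2-furyl member by -2.7 kcal/mol; taken as the 2-furyl member's barrier less the propanoyl member's, the gap is -0.8 kcal/mol at B3LYP/def2-SVP and -1.4 kcal/mol at B3LYP-D3(BJ)/def2-SVP, a move of 0.6 kcal/mol.

With 101 pairs of 97 reactions of this class counted, the sizes of the moves have these medians: 1.5 kcal/mol for a barrier, 0.3 kcal/mol for a gap; for eight of ten gaps the move is 1.1 kcal/mol or less; 73 of the pairs have a gap that is called at B3LYP/def2-SVP: at B3LYP-D3(BJ)/def2-SVP the order is kept in 64 of these, turned round in none and too close to call in 9; the count takes in this pair too.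

Where a further pair of the class comes in, the gap at B3LYP/def2-SVP stands for the gap at B3LYP-D3(BJ)/def2-SVP, give or take 1.1 kcal/mol in eight cases of ten; a barrier by itself moves by 1.5 kcal/mol in the median, at least twice as far as a gap (0.3 kcal/mol); these numbers are on the change of level alone, not on how true either level is.

For this pair the gap's move is 0.6 kcal/mol: within the 1.1 kcal/mol that covers eight cases of ten; too close to call at B3LYP/def2-SVP, the pair's order is called at B3LYP-D3(BJ)/def2-SVP: the 2-furyl member has the lower barrier.

How often such an estimate holds was counted on some computed cases of the class; for further cases it may hold less often.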